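`[F:1][C:3][F:8].COC(OC)[C:2]#[C:7]c1ccccc1>>COC(OC)[C:2]1=[C:7](c2ccccc2)[C:3]1([F:1])[F:8]`

`[F:1][C:3][F:8].O=[N+]([O-])c1cccc([C:2]#[C:7]c2ccccc2)c1>>O=[N+]([O-])c1cccc([C:2]2=[C:7](c3ccccc3)[C:3]2([F:1])[F:8])c1`

Read from left to right, both reactions drawn here are of one class: each is an addition of a singlet carbene to an alkyne (a cyclopropene forms).

One group is swapped between the two drawings, and it sits on C2: the dimethoxymethyl member has a dimethoxymethyl group there, the 3-nitrophenyl member a 3-nitrophenyl group. The dimethoxymethyl group is a single carbon bonded to C2 and bearing one hydrogen and two methoxy groups, so the alkyne of that member is a dimethyl acetal of an alkynyl aldehyde. The 3-nitrophenyl group is a benzene ring bonded to C2 through one ring carbon, with the nitro group meta to that carbon. The other end of the alkyne, C7, carries a phenyl ring in both members. The partner is also the same in both: difluorocarbene, a single carbon, C3, bearing the two fluorines F1 and F8. C3 adds across the alkyne: C3-C2 forms, C3-C7 forms, and no bond breaks as drawn. C2-C7 is drawn as a triple bond in the alkyne and as a double bond in the product. C2 is one of the two alkyne carbons that gains a bond to C3, and the swapped group is attached straight to it. Each product is a cyclopropene, a three-membered ring with both fluorines on its saturated carbon and a double bond carrying the phenyl ring at one end and the swapped group at the other.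

One set of geometries, from B3LYP-D3(BJ)/def2-SVP, serves both levels; at 1.0 kcal/mol or less a gap counts as too close to call; all barriers here are electronic energies in the gas phase; the two barriers have the same kind of zero: the separated molecules. The dimethoxymethyl member comes to a barrier of 3.5 kcal/mol at M06-2X/def2-TZVP, the 3-nitrophenyl member to one of 5.4 kcal/mol: the two lie 1.9 kcal/mol apart, and the dimethoxymethyl member has the lower barrier. At ωB97M-V/def2-TZVP, the dimethoxymethyl member has a barrier of 4.9 kcal/mol and the 3-nitrophenyl member one of 6.4 kcal/mol; the dimethoxymethyl member's is the lower by 1.5 kcal/mol. The dimethoxymethyl member's barrier moves by +1.4 kcal/mol from M06-2X/def2-TZVP to ωB97M-V/def2-TZVP, the 3-nitrophenyl member's by +1.0 kcal/mol: the gap (the 3-nitrophenyl member's barrier less the dimethoxymethyl member's) goes from +1.9 kcal/mol to +1.5 kcal/mol and so moves by 0.4 kcal/mol. Across 135 counted pairs of 88 reactions in this class, the median size of a barrier's move is 1.8 kcal/mol, that of a gap's move 0.1 kcal/mol; 0.2 kcal/mol or less is the move of eight gaps in ten; taken over the 33 pairs whose gap is called at M06-2X/def2-TZVP: the same order at ωB97M-V/def2-TZVP in 27, the other order in none, too close to call in 6; the class's count takes in this pair too. Turning to a further pair of the class, the estimate of the gap at ωB97M-V/def2-TZVP is the gap at M06-2X/def2-TZVP, to within 0.2 kcal/mol in eight cases of ten; against a gap's 0.1 kcal/mol, a barrier's own median move is 1.8 kcal/mol: twice as much or more; these numbers are on the change of level alone, not on how true either level is. With 0.4 kcal/mol, the move of this pair's gap lies beyond the allowance of 0.2 kcal/mol; the dimethoxymethyl member has the lower barrier at M06-2X/def2-TZVP and at ωB97M-V/def2-TZVP alike: the order holds.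

How often such an estimate holds was counted on some computed cases of the class; for further cases it may hold less often.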